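Notes for later. Start at the reactant end of the path, with the structures as drawn: `C[C:3]#[N+:7][CH2-:2].C[C:1](C)=[CH:6]C(F)F>>C[C:3]1=[N:7][CH2:2][C:1](C)(C)[C@H:6]1C(F)F`. As drawn, from left to right, this step is a 1,3-dipolar cycloaddition of a nitrile ylide to an alkene.

Take the left partner atom by atom. C3 carries a methyl group and is triply bonded to N7. N7 bears the formal positive charge and is joined to C2, a methylene end with the formal negative charge. That makes a chain of three heavy atoms, C3, N7 and C2, and its two outer atoms are the ones that take on new partners.

Now the alkene. C1 carries two methyl groups and is doubly bonded to C6, and C6 carries one hydrogen and a difluoromethyl group. So the two ends of the double bond differ in what they carry.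

On the right, everything sits in one molecule. Two bonds form: C3-C6 and C2-C1. C6-C1 drops to a single bond. C3 and N7 stay joined, by a double bond as drawn in place of the triple one, and the drawn product carries no formal charge. The product as drawn holds a five-membered ring with one nitrogen in it. Reading round that ring gives C3, N7, C2, C1, C6 and back to C3. C1 keeps both methyl groups, C6 keeps the difluoromethyl group and is drawn as a stereocentre, and C3 keeps its methyl group.

Ground rules for everything below: the level is B3LYP-D3(BJ)/def2-SVP in the gas phase, the energies are given in electronic energy and a barrier is counted from the complex of the two partners, unless something else is named. For the bonds, the charges are IAO charges and the bond orders are of Wiberg's kind, in the IAO basis.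

On the climb, look at the distances C3-C6 and C2-C1. The point at 26% of the stretch of the path in which the bonds change has an electronic energy at B3LYP-D3(BJ)/def2-SVP in the gas phase of 7.6 kcal/mol above the complex of the two partners, with 2.53 Å for C3-C6 (bond order 0.13), 2.69 Å for C2-C1 (0.14).

Where does the transition state lie? The transition state comes at 36% of the stretch of the path in which the bonds change.

And how high does it stand? The saddle point carries a barrier that comes to 8.3 kcal/mol in electronic energy above the complex of the two partners at B3LYP-D3(BJ)/def2-SVP in the gas phase; beside it stands a barrier that comes to 10.2 kcal/mol in electronic energy above the complex of the two partners at ωB97M-V/def2-TZVP//B3LYP-D3(BJ)/def2-SVP in the gas phase.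

How far have the two forming bonds come there? Early or late is judged here by the bond orders: on average the two forming bonds have come 22% of their way at the transition state (early under 40%, late over 60%), which makes it early; the place on the way, in per cent of the stretch, is a second measure. The path runs in one stage.

Back to C3-C6 and C2-C1. The point at 76% of the stretch of the path in which the bonds change has an electronic energy at B3LYP-D3(BJ)/def2-SVP in the gas phase of 18.0 kcal/mol below the complex of the two partners, with 2.00 Å for C3-C6 (bond order 0.72), 1.96 Å for C2-C1 (0.77). From the point at 76% of that stretch the energy has 46.6 kcal/mol yet to fall to the minimum at the product end of the path. The calculation finds a reaction energy of -64.6 kcal/mol in electronic energy between the minima at the two ends of the path at B3LYP-D3(BJ)/def2-SVP in the gas phase. For steps of this kind the more reliable ωB97M-V/def2-TZVP puts the reaction energy about 8 kcal/mol lower than B3LYP-D3(BJ)/def2-SVP does, which would make it about -73 kcal/mol for this step.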